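`C[S@@:9](=[O:6])[C:2](C)(C)[CH2:8]CC(F)F`

A methyl group, the doubly bonded oxygen O6 and the carbon C2 sit on sulfur S9 in the reactant of `C[S@@:9](=[O:6])[C:2](C)(C)[CH2:8]CC(F)F>>C[S:9][OH:6].C[C:2](C)=[CH:8]CC(F)F`. The step drawn here, read from left to right, is a sulfoxide syn elimination. C2 bears two methyl groups besides S9 and C8. C8 is a methylene carbon: it holds H8, a second hydrogen and a chain of two carbons that ends in a carbon with two fluorines and one hydrogen. The atoms S9, C2 and C8 form a connected row in the reactant, with O6 on one end and H8 on the other. H8 passes from C8 to O6: the H8-O6 bond forms and the H8-C8 bond breaks. In the same step the C2-S9 bond breaks, the S9-O6 bond drops to a single bond, and the C8-C2 bond rises to a double bond. One product is a small molecule in which S9 bears its methyl group and O6, and O6 bears the former H8. The other is an alkene in which C2 bears two methyl groups and C8 bears one hydrogen and the fluorinated chain. Gas phase, electronic energies, barriers from the reactant at its lowest located minimum; the geometries come from B3LYP-D3(BJ)/def2-SVP. At B3LYP/def2-SVP this step's barrier is 20.5 kcal/mol, at B3LYP-D3(BJ)/def2-SVP 21.6 kcal/mol: a move by +1.1 kcal/mol. In its class the 121 steps computed alike have a median move of +1.0 kcal/mol; eight of ten are found in the span from +0.1 kcal/mol to +2.1 kcal/mol: this step lies inside that span. The median move of the class, +1.0 kcal/mol, falls short of the allowance in size, so the allowance weighs more; the barrier at B3LYP-D3(BJ)/def2-SVP of a next step computed alike is estimated by its barrier at B3LYP/def2-SVP with the class's median added, give or take 1.1 kcal/mol: the sum lay that near in eight of ten or more of the steps counted. Before anything is added, this step's two barriers stand 1.1 kcal/mol apart; the sum with the median, 21.5 kcal/mol, is 0.1 kcal/mol off, within the allowance. This step is itself among the 121 steps counted. This step's barrier is better taken from ωB97M-V/def2-TZVP, which on the same geometries gives 33.7 kcal/mol.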